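I start with the drawing: `FC(F)(F)[C:1]1=[CH:6][CH:4]=[CH:7][C@H:2]1[SiH3:8]`. The ring has five members. C2 is its one saturated carbon. C2 bears the silyl group, so Si8 starts there, and C2 also bears a hydrogen. C1 stands next to C2 and bears the trifluoromethyl group. C7 stands on the other side of C2 and bears a hydrogen. C1-C6 and C4-C7 are drawn as double bonds, and C6-C4 is drawn as a single bond.

So the silyl group has two neighbouring carbons to go to. I take C7 as the target of path 1: `FC(F)(F)[C:1]1=[CH:6][CH:4]=[CH:7][C@H:2]1[SiH3:8]>>FC(F)(F)[C:1]1=[CH:2][C@H:7]([SiH3:8])[CH:4]=[CH:6]1`. Si8-C7 forms and Si8-C2 breaks. C2-C1 rises to a double bond, and so does C4-C6. C7-C4 drops to a single bond, and so does C6-C1. The product is `FC(F)(F)[C:1]1=[CH:2][C@H:7]([SiH3:8])[CH:4]=[CH:6]1`. There C7 holds the silyl group and C1 keeps the trifluoromethyl group on a double bond to C2.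

I take C1 as the target of path 2: `FC(F)(F)[C:1]1=[CH:6][CH:4]=[CH:7][C@H:2]1[SiH3:8]>>FC(F)(F)[C@:1]1([SiH3:8])[CH:6]=[CH:4][CH:7]=[CH:2]1`. Si8-C1 forms and Si8-C2 breaks. C2-C7 rises to a double bond, and so does C6-C4. C1-C6 drops to a single bond, and so does C4-C7. The product is `FC(F)(F)[C:1]1([SiH3:8])[CH:6]=[CH:4][CH:7]=[CH:2]1`. There C1 holds both the silyl group and the trifluoromethyl group, and C1 is now a saturated ring carbon.

Now the expectation from the structures alone. The forecaster reasoned that the comparison would come down to the receiving carbon. The forecaster pictured the silyl group landing on a carbon already loaded with the trifluoromethyl group in path 2. The forecaster thought that this would raise the transition structure of path 2. It reasoned that path 2 would also take the group out of conjugation with the diene. It reasoned that path 1 would leave the group on a double bond. The forecaster expected that a penalty in the product of path 2 would be partly felt at its transition state. The forecaster expected that path 1 would have the lower barrier, and it guessed a size for the gap as well.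

What follows is electronic energy at ωB97M-V/def2-TZVP on geometries from B3LYP-D3(BJ)/def2-SVP in the gas phase wherever nothing else is named, with each barrier counted from the reactant at its lowest located minimum. Turning to the two barriers as computed: the blind forecast that path 1 would have the lower barrier holds: the barrier in electronic energy above the reactant at its lowest located minimum at ωB97M-V/def2-TZVP//B3LYP-D3(BJ)/def2-SVP in the gas phase on path 2, 13.8 kcal/mol, is higher than that on path 1, 12.4 kcal/mol. On the size of the gap, the blind forecast of 2.5 kcal/mol for the gap by which path 1 would lie below the other, both barriers taken in electronic energy above the reactant at its lowest located minimum at ωB97M-V/def2-TZVP//B3LYP-D3(BJ)/def2-SVP in the gas phase, came out 1.1 kcal/mol too large, which counts as a hit.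

I put the two paths side by side. In the calculation, the barrier in electronic energy above the reactant at its lowest located minimum at ωB97M-V/def2-TZVP//B3LYP-D3(BJ)/def2-SVP in the gas phase of path 2 lies 1.4 kcal/mol above that of path 1. Path 1 is favoured over path 2, of the paths computed.

Now I look at the transition states themselves. The bond orders are of Wiberg's kind, in the IAO basis, at B3LYP-D3(BJ)/def2-SVP. I begin with the two bonds at silicon on path 1: Si8-C7 at the transition state of path 1, 2.17 Å, and Si8-C2, 2.17 Å, are about the same. I do the same for path 2: Si8-C1 at the transition state of path 2, 2.18 Å, and Si8-C2, 2.16 Å, are about the same. I place each saddle point along its path: the transition state is central in both paths. Then I compare the two directly: the two paths are about the same in the Si8-C2 distance, the mean share of their change in bond order that the two forming and breaking bonds have made and the synchronicity, all at the transition state.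

The products come next, and in the calculation the reaction energy in electronic energy between the separate, relaxed molecules of the two sides at ωB97M-V/def2-TZVP//B3LYP-D3(BJ)/def2-SVP in the gas phase on path 1, 0.0 kcal/mol, is lower than that on path 2, 1.3 kcal/mol. The calculation also has a second pair of barriers: the barrier in electronic energy above the reactant at its lowest located minimum at B3LYP-D3(BJ)/def2-SVP in the gas phase on path 2, 15.5 kcal/mol, is higher than that on path 1, 14.4 kcal/mol.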